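Let's begin with what you can read off the drawing, so here is the reaction: `N#Cc1cccc([C@H:9]2C[CH:5]=[CH:6][CH:1]=[CH:7]2)c1>>N#Cc1cccc([C:9]2=[CH:7][CH:1]=[CH:6][CH2:5]C2)c1`. What sits on C9? It carries H9 and a benzene ring, and that benzene ring has a cyano group in the meta position to the link. The ring neighbours of C9 are C7, which bears one hydrogen, and a methylene group without a label. And what sits on the other reacting carbons? C7, C1, C6 and C5 each bear one hydrogen in the reactant, and the same methylene group stands next to C5. So the cyano nitrogen is the sole atom in the molecule other than carbon and hydrogen, and it stands out on the benzene ring, away from all five reacting carbons.

What are the two molecules? Both have a ring of six carbon atoms with two double bonds in it, and the benzene ring hangs from that ring in both. They are isomers, and you can see that by counting the atoms on each side.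

As drawn, from left to right, this step is a [1,5]-sigmatropic hydrogen shift.

Now walk through the bonds with me. In the reactant the double bonds are C6-C5 and C7-C1, joined through the single bond C1-C6. Which bond to hydrogen is lost? H9-C9 breaks. Which one is new? H9-C5 forms, and C5 ends up as a methylene carbon with two hydrogens. What happens to the carbons between them? C9-C7 rises to a double bond, C7-C1 drops to a single bond, C1-C6 rises to a double bond, and C6-C5 drops to a single bond. In the product you therefore find the double bonds C9-C7 and C1-C6, joined through the single bond C7-C1. The unlabelled methylene group keeps all its bonds, and it now stands beside C5 as a second methylene group in the ring. C9 is drawn as a stereocentre in the reactant, and in the product it is a double-bond carbon with the benzene ring on it.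

Energies are electronic, at B3LYP-D3(BJ)/def2-SVP in the gas phase, counted from the minimum at the reactant end of the path; how far a bond has come means the share made of its change in Wiberg bond order between the path's two ends. This step's barrier is 38.7 kcal/mol and its reaction energy -5.5 kcal/mol. The saddle point in numbers: H9-C5 1.54 Å (bond order 0.42) and H9-C9 1.51 Å (bond order 0.44). 48%: so far, on the mean, the two forming and breaking bonds have come at the saddle point; over 508 steps of the class, computed alike, the median is 49%, and the middle eight tenths run from 47% to 51%: this step lies at the lower edge of that span, within a point of its end. Of these steps the half with a reaction energy of -3.4 kcal/mol or under has its saddle points at a median of 49%, the other half at 50%: within a point of each other: in this class the two halves do not part; this step is of the half with the lower reaction energies. Three classes computed alike, in the order of their median reaction energies, each with that median and with the median of how far the bonds have come at its saddle points: a 1,3-dipolar cycloaddition of an azomethine ylide to an alkyne, 123 steps: -67.2 kcal/mol, 21%; a [2+2] cycloaddition of two ketenes to a cyclobutane-1,3-dione, 68 steps: -27.8 kcal/mol, 39%; this step's class, 508 steps: -3.4 kcal/mol, 49%. A next step of this step's class has 2 points to allow for around the class's median: eight of ten or more of its steps keep within that.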